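`CC(=O)[N-:5][N+:6](C)=[CH2:7].C1CC1[CH:2]=[CH2:3]>>CC(=O)[N:5]1[N:6](C)[CH2:7][CH2:3][C@@H:2]1C1CC1`

`CC(=O)[N-:5][N+:6](C)=[CH2:7].C=CC[CH:2]=[CH2:3]>>C=CC[C@H:2]1[N:5](C(C)=O)[N:6](C)[CH2:7][CH2:3]1`

The two reactions shown share their class: either one, taken from left to right as drawn, is a 1,3-dipolar cycloaddition of an azomethine imine to an alkene.

The one group on C2 is what changes: the cyclopropyl member has a cyclopropyl group there, the allyl member an allyl group. On the left-hand side of each reaction stand two separate molecules. One is the same azomethine imine in both members: N5 carries an acetyl group and a formal negative charge, N6 carries a methyl group and a formal positive charge, and N6 is double-bonded to the methylene carbon C7. The other is a monosubstituted alkene, with the methylene end C3 double-bonded to C2. The right-hand side of each reaction is one neutral molecule built on a saturated five-membered ring with two adjacent nitrogen atoms. The ring atoms, in sequence, are N5, N6, C7, C3 and C2. Two bonds form, C7-C3 and N5-C2. C7-N6 drops to a single bond, C3-C2 drops to a single bond, and the two formal charges are gone. On the left-hand side the changed group stands on C2 as an alkene carbon; on the right-hand side it stands on C2 as a ring carbon bonded to N5 and C3. That places it on an atom whose bonds change, in both members. In the allyl member the group's own double bond lies one methylene away from C2.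

Lower means further towards the negative; at 1.0 kcal/mol or less apart, two reaction energies are too close to call; one definition serves both members: right-hand side less left-hand side, taken between the separate, relaxed molecules of the two sides; the four reaction energies are electronic energies, computed at B3LYP-D3(BJ)/def2-SVP; the same structures, those optimised in the gas phase, are used in both media.

In the gas phase the reaction energy of the cyclopropyl member is -48.9 kcal/mol and that of the allyl member -50.2 kcal/mol; the allyl member's reaction energy is the lower of the two, by 1.3 kcal/mol.

Taken in a conductor-like polarizable continuum model of toluene, the reaction energy is -46.8 kcal/mol in the cyclopropyl member's case and -48.5 kcal/mol in the allyl member's; the difference comes to 1.7 kcal/mol, and the lower value belongs to the allyl member.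

The allyl member's reaction energy less the cyclopropyl member's equals the energy of an exchange on paper, in which the allyl member's reaction runs forwards and the cyclopropyl member's backwards.

On going from the gas phase to the conductor-like model of toluene the reaction energy of the cyclopropyl member shifts by +2.1 kcal/mol, the one of the allyl member by +1.7 kcal/mol; with its sign, the difference is -1.3 kcal/mol before and -1.7 kcal/mol after the change, 0.4 kcal/mol apart.

For 113 pairs from 146 reactions of the class, this change of medium shifts a reaction energy by 2.3 kcal/mol and the difference within a pair by 0.5 kcal/mol, median sizes; in eight pairs out of ten the difference changes by at most 0.8 kcal/mol; of 82 pairs with a lower member in the gas phase, that member is still the lower in the conductor-like model of toluene in 75, the other one in none, and the call is too close in 7; this pair was itself counted.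

For one more pair from the class, take the difference in the conductor-like model of toluene to be its value in the gas phase: within 0.8 kcal/mol of that value eight times out of ten; in 75 of the 82 ranked pairs the lower member stays the same; the 0.5 kcal/mol of a difference compares with 2.3 kcal/mol for a reaction energy on its own: at least double; the counts compare one setting with the other and give no verdict on the continuum model.

Carried over unchanged, this pair's difference would be off by 0.4 kcal/mol, within the 0.8 kcal/mol allowed; the ranking is the same both times: the allyl member lies lower in the gas phase and in the conductor-like model of toluene.

How often such an estimate holds was counted on some computed cases of the class; for further cases it may hold less often.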